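Bonds to make in `Clc1ccc([CH:8]=[N+:9]=[N-:4])cc1.C/[CH:3]=[CH:6]\C=O>>C[C@@H:3]1[N:4]=[N:9][C@H:8](c2ccc(Cl)cc2)[C@@H:6]1C=O`: C8-C6 and N4-C3, two new bonds, both between the partners. No bond is drawn as breaking outright. C8-N9 drops to a single bond, and C6-C3 drops to a single bond. As drawn, from left to right, this step is a 1,3-dipolar cycloaddition of a diazo compound to an alkene.

Reading the partners off the drawing. In `Clc1ccc([CH:8]=[N+:9]=[N-:4])cc1`, C8 carries one hydrogen and the para-chlorophenyl ring and is double-bonded to N9. N9 bears the formal plus and is double-bonded to N4, the terminal nitrogen, which bears the formal minus. In `C/[CH:3]=[CH:6]\C=O`, C3 carries the methyl group and one hydrogen, C6 carries the aldehyde group and one hydrogen, and C6 and C3 share the double bond. So C8 has to reach C6, and N4 has to reach C3: the two ends of the chain C8, N9, N4 go onto the two ends of the alkene.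

Now walk round the ring in `C[C@@H:3]1[N:4]=[N:9][C@H:8](c2ccc(Cl)cc2)[C@@H:6]1C=O`: C3, N4, N9, C8, C6, back to C3. That makes a five-membered ring. The methyl group stays on C3, the aldehyde group on C6 and the aryl ring on C8.

The optimised transition state has the reacting atoms in a ring of five atoms and is s-trans: the carbonyl group on C6 has its oxygen on the side of its bond to C6 away from the double bond C6-C3.

For what comes next, here the level is B3LYP-D3(BJ)/def2-SVP in the gas phase, energies are told in electronic energy and a barrier is measured from the complex of the two partners, save where something else is named. The bond orders are of Wiberg's kind, in the IAO basis. The path runs in one stage.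

Where does the transition state lie? The transition state is reached at 45% of the stretch of the path in which the bonds change.

How high does it stand? The climb comes out as a barrier that comes to 17.7 kcal/mol above the complex of the two partners, in electronic energy at B3LYP-D3(BJ)/def2-SVP in the gas phase. Beside it stands a barrier that comes to 19.7 kcal/mol above the complex of the two partners, in electronic energy at ωB97M-V/def2-TZVP//B3LYP-D3(BJ)/def2-SVP in the gas phase.

Where does the saddle point stand by bond order? The two forming bonds have made 37% of their change in bond order at the transition state, on average: by that measure (under 40% early, over 60% late) it is early; where it lies on the way, in per cent of the stretch, is another measure.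

The pairs to watch are C8 with C6 and N4 with C3: the point at 49% of the stretch of the path in which the bonds change has an electronic energy at B3LYP-D3(BJ)/def2-SVP in the gas phase of 17.5 kcal/mol above the complex of the two partners, with 2.26 Å for C8-C6 (bond order 0.34), 2.03 Å for N4-C3 (0.46).

Same two pairs again: the point at 96% of that stretch has an energy of -9.0 kcal/mol, with 1.72 Å for C8-C6 (bond order 0.85), 1.56 Å for N4-C3 (0.92).

Note that the point at 96% of that stretch is not the path's end: its energy stands 7.8 kcal/mol above the minimum at the product end of the path. The calculation gives a -16.8 kcal/mol reaction energy between the minima at the two ends of the path, in electronic energy at B3LYP-D3(BJ)/def2-SVP in the gas phase. This step's reaction energy is better taken from ωB97M-V/def2-TZVP, which on the same geometries gives -26.5 kcal/mol.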